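Student: How high is the barrier of this step, and what does its transition state look like?

Tutor: Let us begin with what the forecaster could see, and what stayed hidden from it. It had the structures and the bonds that change, while every number of the calculation was out of its sight. Here is what it looked at: `COC(=O)C[NH2+:4][BH3-:1].C[C@@H](F)[CH:5]=[O:9]>>COC(=O)C[NH:4][BH2:1].C[C@@H](F)[CH2:5][OH:9]`. As drawn, from left to right, this step is a transfer of two hydrogens from an amine borane to a carbonyl group. Partner A is `[BH3-:1][NH2+:4]CC(=O)OC`, which bears H1, B1, N4 and H4, and partner B is `C[C@@H](F)[CH:5]=[O:9]`, which bears C5 and O9.

Go through the left side atom by atom. In partner A, N4 carries a formal positive charge and bears H4, B1 carries a formal negative charge and bears H1, and N4 is joined to B1. A methylene group links N4 to the ester group. In partner B, C5 is the carbonyl carbon, doubly bonded to O9, and the neighbouring carbon carries a fluorine and a methyl group. On the right side, the former H1 sits on C5 and the former H4 sits on O9. Two bonds form, H1-C5 and H4-O9, and two break, H4-N4 and B1-H1. C5-O9 drops to a single bond.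

From there the forecaster began to reason. The forecaster reasoned that the fluorine would withdraw electron density and make C5 more electrophilic. It reasoned that the ester group would make H4 more acidic, and that it would somewhat weaken the donation from nitrogen toward the boron hydride. The forecaster judged that the balance should still give a barrier below that of a plain amine borane with an unactivated carbonyl partner. It expected one figure for the barrier from that balance.

The geometry came next. The forecaster pictured the boron-hydrogen bond as long and soft and the nitrogen-hydrogen bond as short and stiff. It expected the new bond to C5 to be the further developed of the two forming bonds, with a guessed distance for each. It concluded that both forming bonds would stand roughly midway between their reactant and product values, and that the transition state would be central.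

Now we can open the calculation, and the energies need a convention: unless something else is named, barriers are counted from the separated molecules and given in electronic energy, in the gas phase, at M06-2X/def2-TZVP//B3LYP-D3(BJ)/def2-SVP. For this step the calculation gives a barrier of 2.0 kcal/mol above the separated molecules, in electronic energy at M06-2X/def2-TZVP//B3LYP-D3(BJ)/def2-SVP in the gas phase. The blind forecast of 21.0 kcal/mol for the barrier in electronic energy above the separated molecules at M06-2X/def2-TZVP//B3LYP-D3(BJ)/def2-SVP in the gas phase was 19.0 kcal/mol too high. The step from end to end comes to a reaction energy of -27.6 kcal/mol between the separate, relaxed molecules of the two sides, in electronic energy at M06-2X/def2-TZVP//B3LYP-D3(BJ)/def2-SVP in the gas phase.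

What lies inside that barrier? Bending the two partners into their saddle-point shapes has a cost: the electronic distortion energy of partner B at B3LYP-D3(BJ)/def2-SVP in the gas phase, 13.0 kcal/mol, is smaller than that of partner A, 16.6 kcal/mol. Against that cost stands an electronic interaction energy of -32.5 kcal/mol between the two distorted partners at the transition state at B3LYP-D3(BJ)/def2-SVP in the gas phase. Their frontier orbitals can be set side by side as well: the gap from the HOMO of partner B to the LUMO of partner A at B3LYP-D3(BJ)/def2-SVP, 6.7 eV, is larger than the gap from the HOMO of partner A to the LUMO of partner B at B3LYP-D3(BJ)/def2-SVP, 6.1 eV.

The next question is where the atoms stand. For the hydrogen that travels to carbon, the optimised saddle point has an H1-C5 distance of 1.40 Å at the transition state. The forecast of 1.42 Å for H1-C5 was 0.02 Å too long, which counts as a hit. The finished bond shows an H1-C5 distance of 1.10 Å at the product end of the path.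

The hydrogen that travels to oxygen comes next, with an H4-O9 distance of 1.42 Å at the transition state. The forecast of 1.48 Å for H4-O9 was 0.06 Å too long, which counts as a hit. Once it has arrived, the product holds an H4-O9 distance of 0.97 Å at the product end of the path.

The bonds that break start from their reactant values. On nitrogen the path goes from an H4-N4 distance of 1.03 Å at the reactant end of the path to an H4-N4 distance of 1.12 Å at the transition state. On boron the pair is a B1-H1 distance of 1.23 Å at the reactant end of the path and a B1-H1 distance of 1.36 Å at the transition state.

Distances alone leave open how far each bond has come, and for that we need a definition: by bond order is meant the Wiberg bond order in the IAO basis, by charge the IAO charge, at B3LYP-D3(BJ)/def2-SVP. For the forming bonds, the bond order of H1-C5 at the transition state, 0.40, is larger than that of H4-O9, 0.25. For the breaking bonds, the bond order of B1-H1 at the transition state, 0.53, is smaller than that of H4-N4, 0.63. The saddle point also shows a bond order of 1.40 for C5-O9 at the transition state and a bond order of 0.89 for B1-N4.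

Charge shifts as well. Partner A has given up 0.28 e of charge at the transition state, and partner B has taken up 0.28 e of charge at the transition state. Boron appears as B1 with a charge of -0.36 e at the reactant end of the path and then as B1 with a charge of -0.18 e at the transition state. Oxygen appears as O9 with a charge of -0.38 e at the reactant end of the path and then as O9 with a charge of -0.55 e at the transition state.

Now put the bonds on a common scale. H1-C5 has made 43% of its change in bond order, and H4-O9 has made 23% of its change in bond order. B1-H1 has made 45% of its change in bond order, and H4-N4 has made 23% of its change in bond order. The four forming and breaking bonds have made 34% of their change in bond order on average. Along the path the bonds change in one stage. On where the saddle point lies, the blind forecast that the transition state would be central does not hold: the saddle point is early.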